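`C/[C:1](CC#N)=[S+:7]\[O-:8].FC(F)(F)[C:4]#[CH:6]`

Two new bonds form, C1-C4 and O8-C6, and no bond breaks outright, while C1-S7 drops to a single bond and C4-C6 drops to a double bond. The whole reaction, with its labels, is `C/[C:1](CC#N)=[S+:7]\[O-:8].FC(F)(F)[C:4]#[CH:6]>>C[C@:1]1(CC#N)[S:7][O:8][CH:6]=[C:4]1C(F)(F)F`.

One reactant is `C/[C:1](CC#N)=[S+:7]\[O-:8]`. Its reacting part is a chain of three atoms, C1, S7 and O8, with a formal positive charge on sulfur and a formal negative charge on oxygen. C1 is the carbon end of that chain and O8 the oxygen end. C1 carries two groups: a methyl group and a cyanomethyl group, which is a methylene with the cyano group at its far end. As drawn, the cyanomethyl group stands trans to O8 across the double bond and the methyl group stands cis to it.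

The other reactant is `FC(F)(F)[C:4]#[CH:6]`, a terminal alkyne. C6 is the end that carries the hydrogen, and C4 is the carbon that carries the trifluoromethyl group.

The product is `C[C@:1]1(CC#N)[S:7][O:8][CH:6]=[C:4]1C(F)(F)F`, and it has a five-membered ring. Going round it: C1, S7, O8, C6, C4, and back to C1. Sulfur and oxygen are neighbours in that ring, and both are drawn neutral, so the formal charges of the chain are gone. C4 and C6 are now the two alkene carbons of the ring.

Now the groups. C1 is a quaternary ring carbon, drawn as a stereocentre, and it keeps the methyl group and the cyanomethyl group, with the cyano group still outside the ring at the end of its arm. The trifluoromethyl group stays on C4, right next to C1 in the ring. The hydrogen stays on C6, right next to O8.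

As drawn, this reaction is a 1,3-dipolar cycloaddition of a sulfine (a thiocarbonyl oxide) to an alkyne; a card of that class is counted over 33 such reactions that we have computed ourselves, each with a path that joins its two ends; all of them are computed here along the path that bonds the substituted carbon of the alkyne to the carbon end of the dipole, and vary in the group trans to the oxygen on the thiocarbonyl S-oxide's methyl-bearing carbon and in the group on the triple bond. Energies are electronic energies at ωB97M-V/def2-TZVP//B3LYP-D3(BJ)/def2-SVP in the gas phase; a barrier counts from the separated molecules. On the card the middle eight tenths of the barriers run from 17.0 kcal/mol to 23.7 kcal/mol, around a median of 19.5 kcal/mol. How far such an estimate carries, the members show: left out in turn and given the median of the others, they are missed by 1.9 kcal/mol on the mean; for 64% of them the estimate lies within two kcal/mol. This reaction's own estimate, made without it, is 19.5 kcal/mol. The calculation gives a barrier of 19.9 kcal/mol. That lies inside the span of the card's middle eight tenths. The estimate is 0.4 kcal/mol too low; this miss is smaller than the card's mean error, 1.9 kcal/mol. At the saddle point, C1-C4 measures 2.32 Å to 2.54 Å in eight of ten of the card's reactions, 2.42 Å by the card's estimate and 2.37 Å in the calculation; O8-C6 measures 1.90 Å to 2.04 Å in eight of ten of the card's reactions, 1.97 Å by the card's estimate and 2.01 Å in the calculation. Judged by how far the bond changes have come, the transition state is early.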